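`CC(C)C/[CH:8]=[CH:9]\[O:4][CH2:5]/[CH:6]=[CH:1]/C`

An isobutyl group sits on C8 and a methyl group on C1 in the step `CC(C)C/[CH:8]=[CH:9]\[O:4][CH2:5]/[CH:6]=[CH:1]/C>>CC(C)C[C@@H:8]([C@@H:1](C)[CH:6]=[CH2:5])[CH:9]=[O:4]`, and each of these two carbons is the outer end of a carbon-carbon double bond in an ether. O4 joins the two arms of that ether. On one side it is bonded to C9, a vinylic carbon that bears one hydrogen and is doubly bonded to C8. On the other side it is bonded to C5, a methylene carbon, which is bonded in turn to C6, itself doubly bonded to C1. The double bond between C8 and C9 is drawn cis, and the double bond between C6 and C1 is drawn trans. Counting along the chain from C8 gives C8, C9, O4, C5, C6 and C1: six atoms in a row, with a double bond at each end and the oxygen and the methylene carbon in the middle. This is the connectivity of a Claisen rearrangement. The two ends of the chain, C8 and C1, are the carbons that must be joined, and the link between O4 and C5 is the one that must be cut.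

In the product `[CH2:5]=[CH:6][C@H:1](C)[C@@H:8]([CH:9]=[O:4])CC(C)C` the two ends are bonded: C8-C1 is a new bond, and O4-C5 is lost. O4 now stands on C9 alone, as the oxygen of an aldehyde: C9-O4 rises to a double bond and C8-C9 drops to a single bond. On the other arm C5-C6 rises to a double bond and C6-C1 drops to a single bond, which leaves a terminal vinyl group on C1. C8 keeps its isobutyl group and C1 its methyl group, and both are stereocentres as drawn in the product, each bearing one hydrogen. At the saddle point between the two minima the reacting atoms form a ring of six atoms, and that ring is a chair.

Energies are electronic, at B3LYP-D3(BJ)/def2-SVP; the barrier is counted from the minimum at the reactant end of the path; each number in a solvent rests on single points at the gas-phase geometries and is set against the gas phase; 0.5 kcal/mol or less counts as about the same. The calculation gives the step a barrier of 25.9 kcal/mol in the gas phase. The conductor-like model lowers the barrier by 1.3 kcal/mol in acetonitrile and lowers it by 0.7 kcal/mol in toluene. SMD lowers the barrier by 0.5 kcal/mol in acetonitrile and leaves it unchanged to the tenth of a kcal/mol in toluene: both count as about the same as in the gas phase. Between the conductor-like model and SMD the barrier differs most for acetonitrile: by 0.8 kcal/mol, SMD's being the higher. The charges are IAO charges. The labelled atoms are, as drawn, C8, C9, O4, C5, C6 and C1, the five carbons and one oxygen of the chain, and at them C8-C1 forms, O4-C5 breaks, C9-O4 rises to a double bond, C5-C6 rises to a double bond, C8-C9 drops to a single bond and C6-C1 drops to a single bond. Signs aside, the labelled atoms bear 0.21 e more charge at the transition state than at the reactant end of the path. Take 100 steps computed alike whose labelled atoms bear over 0.10 e more charge, signs aside, at the transition state: acetonitrile in the conductor-like model lowers the barrier in 64 of them, leaves it about the same in 21 and raises it in 15; this step is among the 64 with the lower barrier; in SMD acetonitrile leaves this step's barrier about the same.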